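`CC[N:4]=[N+:5]=[N-:3].c1coc(C[C:8]#[CH:2])n1>>CC[n:4]1[n:5][n:3][cH:2][c:8]1Cc1ncco1`

`CC[N:4]=[N+:5]=[N-:3].COC(=O)CC[C:8]#[CH:2]>>CC[n:4]1[n:5][n:3][cH:2][c:8]1CCC(=O)OC`

Taken from left to right as drawn, each of the two reactions is a 1,3-dipolar cycloaddition of an azide to an alkyne.

One group is swapped between the two drawings: an oxazol-2-yl group in the oxazol-2-yl member, a (methoxycarbonyl)methyl group in the (methoxycarbonyl)methyl member. On the left-hand side of each reaction stand two separate molecules, ethyl azide and a terminal alkyne. On the right-hand side stands one molecule, built around a five-membered ring of three nitrogens and two carbons. In the azide, the ethyl group is on N4, N5 is the middle of the nitrogen chain and N3 is its end. In the alkyne, C2 is the end carbon, carrying hydrogen, and C8 is the inner one. The right-hand side has two bonds that the left-hand side lacks: N4-C8 and N3-C2. Gone are the triple bond between C8 and C2 and the charged azide chain: C8-C2, N4-N5 and N5-N3 are now bonds of the ring. The swapped group stands on a methylene carbon, and that methylene is bonded to C8, on the alkyne and on the ring alike. One carbon lies between the group and C8.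

The four numbers rest on the structures optimised at B3LYP-D3(BJ)/def2-SVP; one definition serves both members: right-hand side less left-hand side, taken between the separate, relaxed molecules of the two sides; reaction energies are ranked with their signs, the more negative being the lower, and not ranked at 1.0 kcal/mol or less apart; the reaction energies compared are electronic ones, for the gas phase.

At B3LYP-D3(BJ)/def2-SVP the reaction energy of the oxazol-2-yl member is -78.5 kcal/mol and that of the (methoxycarbonyl)methyl member -77.2 kcal/mol; the difference comes to 1.3 kcal/mol, and the lower value belongs to the oxazol-2-yl member.

The oxazol-2-yl member has a reaction energy of -78.1 kcal/mol at ωB97M-V/def2-TZVP, the (methoxycarbonyl)methyl member one of -76.5 kcal/mol: the oxazol-2-yl member is lower in reaction energy by 1.6 kcal/mol.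

The difference, the (methoxycarbonyl)methyl member's reaction energy less the oxazol-2-yl member's, is itself a reaction energy: that of a formal exchange, the (methoxycarbonyl)methyl member's reaction run forwards and the oxazol-2-yl member's run backwards.

As the level changes, the oxazol-2-yl member's reaction energy shifts by +0.4 kcal/mol, the (methoxycarbonyl)methyl member's by +0.7 kcal/mol; the difference reads +1.3 kcal/mol at B3LYP-D3(BJ)/def2-SVP and +1.6 kcal/mol at ωB97M-V/def2-TZVP and so changes by 0.3 kcal/mol.

From 504 reactions of this class 697 pairs were formed and counted: one reaction energy shifts by 0.6 kcal/mol and a pair's difference by 0.4 kcal/mol (median sizes); in eight pairs out of ten the difference changes by 0.8 kcal/mol at most; ranking is possible at B3LYP-D3(BJ)/def2-SVP for 438 pairs: at ωB97M-V/def2-TZVP the ranking comes out the same in 398, opposite in none, too close to call in 40; this pair was itself counted for the class.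

For one more pair from the class, the difference at B3LYP-D3(BJ)/def2-SVP is kept as the estimate at ωB97M-V/def2-TZVP, with 0.8 kcal/mol either way covering eight cases out of ten; of the 438 ranked pairs the ranking survives in 398; single reaction energies are shifted more, but less than twice as much: 0.6 kcal/mol against 0.4 kcal/mol in the median; what is measured is the change of level, not the error of either level.

For this pair the rule is off by 0.3 kcal/mol, a miss within the 0.8 kcal/mol that covers eight pairs in ten; and the oxazol-2-yl member keeps the lower reaction energy from B3LYP-D3(BJ)/def2-SVP to ωB97M-V/def2-TZVP.

How often such an estimate holds was counted on some computed cases of the class; for further cases it may hold less often.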